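The bonds to make and break are all in the labels of `CCC[C-:6]([CH:1]=[CH2:8])[N+:9]#[C:5]C>>CCC[C:6]1=[CH:1][CH2:8][C:5](C)=[N:9]1`. The step drawn here, read from left to right, is a 1,5-electrocyclisation of a C-vinyl nitrile ylide.

Start with the reactant, `[CH2:8]=[CH:1][C-:6](CCC)[N+:9]#[C:5]C`. It is an open chain, neutral overall, with two formal charges: minus on C6 and plus on N9. C6 has three neighbours: a propyl group, the vinyl group made of C1 and C8, and N9. C1 bears one hydrogen, and C8 is the methylene end of the vinyl group, with two hydrogens. N9 has two neighbours, C6 and C5, and is joined to C5 by a triple bond. C5 carries a methyl group as its one substituent.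

Now the changes. C5-C8 forms, and it is the one new bond: it ties the methylene end of the vinyl group to the carbon that bears the methyl group. C6-C1 rises to a double bond. C1-C8 drops to a single bond. Nothing breaks outright. C6-N9 is drawn as a single bond on both sides.

The product is `CCC[C:6]1=[CH:1][CH2:8][C:5](C)=[N:9]1`, a neutral five-membered ring made of C6, C1, C8, C5 and N9, with both formal charges gone. C8 is now a ring methylene between C1 and C5. C5 keeps its methyl group and has a double bond to N9. C6 keeps its propyl group, and C1 keeps its hydrogen.

Both barriers are electronic energies in the gas phase, counted from the reactant at its lowest located minimum, on geometries from B3LYP-D3(BJ)/def2-SVP. This step's barrier is 12.9 kcal/mol at M06-2X/def2-TZVP and 9.8 kcal/mol at ωB97M-V/def2-TZVP: it moves by -3.1 kcal/mol. For that change the class's median is -2.8 kcal/mol over 66 steps computed alike; eight of ten lie between -3.2 kcal/mol and -2.6 kcal/mol; this step lies inside that span. For a next step of this class computed alike: add the class's median to the barrier at M06-2X/def2-TZVP and allow for 0.4 kcal/mol: in eight of ten or more of these steps the sum lay that near the barrier at ωB97M-V/def2-TZVP. This step's own sum, 10.1 kcal/mol, misses its barrier at ωB97M-V/def2-TZVP by 0.3 kcal/mol: within the allowance; with nothing added the two barriers lie 3.1 kcal/mol apart; this step is itself among the 66 steps counted.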